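Question: which bonds change, and between which atoms, when a ketenimine meets a secondary amide in a single step?

The ketenimine `[C:9](=[NH:8])=[CH2:7]` has a methylene end at C7, joined by a double bond to the central carbon C9, and C9 carries a second double bond to N8, which bears one hydrogen. The amide `CC[C:6](=O)[NH:1]C` has its carbonyl carbon C6 bearing oxygen and an ethyl group; C6 is bonded to N1, which bears a methyl group and one hydrogen. The product as drawn is `[H]/[N:8]=[C:9](/[CH2:7][C:6](=O)CC)[NH:1]C`. The bonds that change in this step: a carbon-carbon bond forms, a carbon-nitrogen bond forms, a carbon-nitrogen bond breaks and a carbon-carbon double bond becomes a single bond; the members of its class, steps that start from two molecules, drawn from a public data set and recomputed here, share this pattern. Of a structure only the changing bonds, and which of them have an atom in common, decide on membership; 10 non-hydrogen atoms is the largest member's size.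

The amide bond N1-C6 breaks, and its two ends are taken up by the two carbons of the ketenimine. On one side, the new bond C7-C6 forms at the methylene end. On the other side, the new bond N1-C9 forms at the central carbon. C7-C9 drops to a single bond. At the saddle point, four of the five labelled atoms form a ring, and the fifth lies outside it. The product is an amidine that carries a ketone: C9 now bears N1, N8 and C7, C7 is a methylene link between C9 and C6, and C6 is a ketone carbon bearing the ethyl group and C7.

One level throughout, B3LYP-D3(BJ)/def2-SVP, geometries and harmonic frequencies included; 298.15 K, ideal gases at 1 atm each; in this class two molecules meet at the saddle point; each barrier is taken from the separated molecules. Zero-point energy, thermal enthalpy and entropy all change on the way up; the first two changes, and minus the temperature times the third, make the electronic barrier a free energy of activation. This step has an electronic barrier of 33.8 kcal/mol; in free energy it stands at 50.1 kcal/mol: a correction of +16.3 kcal/mol. At the saddle point the two partners travel and tumble as one body; the free motion that is lost shows in the entropy term, +14.9 kcal/mol by itself. 210 steps of the class are counted: their median correction is +14.1 kcal/mol, and four of five run from +12.6 kcal/mol to +15.5 kcal/mol; this step's correction lies over that range. The rule to carry over: electronic barrier plus 14.1 kcal/mol gives the barrier in free energy, within 1.5 kcal/mol for at least four in five counted steps. Here: 33.8 kcal/mol plus 14.1 kcal/mol makes 47.9 kcal/mol, against 50.1 kcal/mol computed: 2.2 kcal/mol apart, outside the margin.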